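In `C[N+:7](=[CH2:9])[N-:3]C(=O)C(F)(F)F.CS(=O)(=O)[C:6](C)=[CH2:5]>>CS(=O)(=O)[C@:6]1(C)[N:3](C(=O)C(F)(F)F)[N:7](C)[CH2:9][CH2:5]1`, a trifluoroacetyl group stands on N3 and a methylsulfonyl group on C6, both at reacting atoms. The step drawn here, read from left to right, is a 1,3-dipolar cycloaddition of an azomethine imine to an alkene.

The azomethine imine `C[N+:7](=[CH2:9])[N-:3]C(=O)C(F)(F)F` has a reacting chain of three atoms: C9, N7 and N3. C9 is a methylene end, double-bonded to N7. N7 carries the formal positive charge and a methyl group. N3 carries the formal negative charge, and the carbonyl carbon of the trifluoroacetyl group is attached directly to it. The alkene `CS(=O)(=O)[C:6](C)=[CH2:5]` has two unlike ends: C5 is a methylene end with two hydrogens, and C6 carries a methyl group as well as the sulfur of the methylsulfonyl group.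

Two bonds form: C9-C5 joins the two methylene ends, and N3-C6 joins the negatively charged nitrogen to the substituted alkene carbon. C9-N7 drops to a single bond, and C5-C6 drops to a single bond. What is new in `C[N:7]1[CH2:9][CH2:5][C@:6](C)(S(C)(=O)=O)[N:3]1C(=O)C(F)(F)F` is a five-membered ring of N3, N7, C9, C5 and C6, in which the formal charges are gone. C6 now bears N3, C5, the methyl group and the methylsulfonyl group, and is drawn as a stereocentre of defined configuration. C9 and C5 are now ring methylene groups, and the neutral N3 bears C6, N7 and the trifluoroacetyl group.

Electronic energies in the gas phase, barriers from the separated molecules; both levels on geometries from B3LYP-D3(BJ)/def2-SVP. The path computed for this step runs through the exo saddle point, though the endo one is lower in energy. This step's barrier reads 4.4 kcal/mol at B3LYP-D3(BJ)/def2-SVP and 13.3 kcal/mol at ωB97M-V/def2-TZVP, a move by +8.9 kcal/mol. The class's own record, 97 steps computed alike: a median move of +5.7 kcal/mol, eight of ten from +5.0 kcal/mol to +7.1 kcal/mol: this step lies over the upper end of that span. Take the barrier at B3LYP-D3(BJ)/def2-SVP of a next step computed alike and add the median of its class; the barrier at ωB97M-V/def2-TZVP should lie within 1.4 kcal/mol of that: it held in eight of ten or more of these steps. This step's own barriers, 4.4 kcal/mol at B3LYP-D3(BJ)/def2-SVP and 13.3 kcal/mol at ωB97M-V/def2-TZVP, differ by 8.9 kcal/mol; the class's median added gives a sum of 10.1 kcal/mol, 3.2 kcal/mol away: outside the allowance. The 97 steps counted do not include this step.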